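Let us start with what the forecaster had in front of it: the two structures, the bonds that change, the level and the medium, and no number of the calculation. So we draw the two molecules on the board, a three-membered carbon ring with a hydroxyl group and one carbon with three oxygens. Partner A is `[OH:9][CH:6]1C[CH2:8]1`, which bears H9, C6, C8 and O9, and partner B is `[O:4]=[C:7](O)O`, which bears O4 and C7. Partner A carries its hydroxyl group on C6, and C8 is bonded to C6 in the three-membered ring. Partner B has C7 double-bonded to O4 and carries two hydroxyl groups as well.

Now the changes. C8-C6 breaks and C7-C8 forms, O9-H9 breaks and O4-H9 forms, C6-O9 gains double-bond character and C7-O4 drops to a single bond. The atoms O9, C6, C8, C7, O4 and H9 make up a ring of six atoms at the transition state.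

From here we follow the forecaster. It mistakenly expected the developing carbonyl at C6 to absorb the electrons of the breaking ring bond, which instead go with C8 into the new bond to C7. The forecaster argued that the two hydroxyl groups on C7 would donate into the carbonyl and make C7 a poor electrophile. The forecaster reasoned that opening the small ring should balance the loss of the carbonyl pi bond. The step should then be roughly thermoneutral, and the transition state should be central. It expected C7-C8 to stay long there, and the proton should sit roughly midway between the two oxygens, somewhat nearer O4. The forecaster thought that the transfer to a carbonyl oxygen would drive the loop. The forecaster concluded that the poor electrophile and the sigma bond to break would both push the barrier up.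

Now we turn to the calculation. Its transition state has a single imaginary frequency of 1078i cm-1, and the path runs in one stage. What moves in that mode? Of the stretching of the four forming and breaking bonds in the imaginary mode, O9-H9 makes up 50%, and of the stretching of the four forming and breaking bonds in the imaginary mode, O4-H9 makes up 46%. For the heavy atoms, of the stretching of the four forming and breaking bonds in the imaginary mode, C7-C8 makes up 2%, and of the stretching of the four forming and breaking bonds in the imaginary mode, C8-C6 makes up 2%.

The optimised structure has C7-C8 at 2.12 Å at the transition state. The forecast of 2.15 Å for C7-C8 is 0.03 Å longer than the calculated value and counts as a hit. The path ends with C7-C8 at 1.54 Å at the product end of the path. The proton's new bond comes in with O4-H9 at 1.17 Å at the transition state. The forecast of 1.30 Å for O4-H9 is 0.13 Å longer than the calculated value. That same bond ends with O4-H9 at 0.98 Å at the product end of the path. The two bonds that break begin with C8-C6 at 1.51 Å at the reactant end of the path and O9-H9 at 0.97 Å. Next come C8-C6 at 1.91 Å at the transition state and O9-H9 at 1.23 Å.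

We turn to the bonding itself, where bond orders are Wiberg bond orders in the IAO basis and charges are IAO charges, at B3LYP-D3(BJ)/def2-SVP. The two carbon-oxygen bonds that change order show C6-O9 with a bond order of 1.39 at the transition state and C7-O4 with a bond order of 1.30. How far has each bond come? C7-C8 stands at 44% of its change in bond order, and O4-H9 stands at 58% of its change in bond order. On the breaking side, C8-C6 stands at 55% of its change in bond order, and O9-H9 stands at 59% of its change in bond order. On average the four forming and breaking bonds stand at 54% of their change in bond order, and the structure has a synchronicity of 0.94 at the transition state. As for the position along the path, the blind forecast that the transition state would be central holds: the saddle point is central.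

How high is the step? Energies are given in electronic energy at M06-2X/def2-TZVP//B3LYP-D3(BJ)/def2-SVP in the gas phase, unless something else is named, and a barrier is counted from the separated molecules. The climb can be split into what each partner pays to take its shape and the interaction between the two. The electronic distortion energy of partner B at B3LYP-D3(BJ)/def2-SVP in the gas phase, 28.1 kcal/mol, is smaller than that of partner A, 60.9 kcal/mol. The 60.9 kcal/mol of electronic energy to distort partner A, the 28.1 kcal/mol of electronic energy to distort partner B and the electronic interaction energy of -52.6 kcal/mol between them add up to the barrier of 36.4 kcal/mol in electronic energy above the separated molecules at B3LYP-D3(BJ)/def2-SVP in the gas phase. The calculation's figure for the step is a barrier of 43.6 kcal/mol in electronic energy above the separated molecules at M06-2X/def2-TZVP//B3LYP-D3(BJ)/def2-SVP in the gas phase. The blind forecast of 37.0 kcal/mol for the barrier in electronic energy above the separated molecules at M06-2X/def2-TZVP//B3LYP-D3(BJ)/def2-SVP in the gas phase lies 6.6 kcal/mol under the calculated value.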